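We begin with what the board shows. In `C[C:2](=[O:9])[CH:3]=[C:7]=[O:1]` a methyl group and the acyl oxygen O9 sit on C2, a single hydrogen sits on C3, and C7 is the ketene carbon with O1 on it. In `Brc1ccc([C:10]#[CH:8])cc1` the bromophenyl ring sits on C10, and C8 is the terminal carbon with its hydrogen. Two bonds form, one to O9 and one to C7, and the two alkyne carbons can meet those ends in two ways. That gives us our fork. On the substituted carbon at acyl oxygen path, O9-C10 and C7-C8 form, as in `C[C:2](=[O:9])[CH:3]=[C:7]=[O:1].Brc1ccc([C:10]#[CH:8])cc1>>C[c:2]1[o:9][c:10](-c2ccc(Br)cc2)[cH:8][c:7](=[O:1])[cH:3]1`, and the ring closes to `C[c:2]1[cH:3][c:7](=[O:1])[cH:8][c:10](-c2ccc(Br)cc2)[o:9]1`. On the substituted carbon at ketene carbon path the alkyne carbons trade places: O9-C8 and C7-C10 form, and the product is `C[c:2]1[cH:3][c:7](=[O:1])[c:10](-c2ccc(Br)cc2)[cH:8][o:9]1`. In both, C2-C3 gains double-bond character, O9-C2 and C3-C7 drop to single bonds, and C8-C10 drops from a triple to a double bond. Each product, as drawn, is a six-membered ring with one oxygen in it. The aryl group stands next to the ring oxygen in one and next to the carbonyl carbon in the other.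

Here we bring in a forecast made from the structures alone. The forecaster reasoned that C7 would be strongly electron-poor and that O9 would be the nucleophilic terminus. The forecaster expected that an alkyne carbon would attack C7 early and that the bond to O9 would close later. It reasoned that C8 would be the electron-rich end of the alkyne and that C10 could pass a developing positive charge into the aryl ring. The forecaster argued that joining C8 to C7 and C10 to O9 would put the charge where the ring could spread it. The forecaster thought that the other pairing would leave positive character on C8 with no such help. The forecaster judged that the aryl group would be better placed at the oxygen end than on C7. The forecaster expected that the substituted carbon at acyl oxygen path would have the lower barrier and that the gap would be clear.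

What follows is electronic energy at ωB97M-V/def2-TZVP on geometries from B3LYP-D3(BJ)/def2-SVP in the gas phase wherever nothing else is named, with each barrier counted from the separated molecules. On the ordering of the two paths, the blind forecast that the substituted carbon at acyl oxygen path would have the lower barrier holds: the barrier in electronic energy above the separated molecules at ωB97M-V/def2-TZVP//B3LYP-D3(BJ)/def2-SVP in the gas phase on the substituted carbon at ketene carbon path, 25.0 kcal/mol, is higher than that on the substituted carbon at acyl oxygen path, 19.9 kcal/mol. The blind forecast of 5.0 kcal/mol for the gap by which the substituted carbon at acyl oxygen path would lie below the other, both barriers taken in electronic energy above the separated molecules at ωB97M-V/def2-TZVP//B3LYP-D3(BJ)/def2-SVP in the gas phase, came out 0.1 kcal/mol too small, which counts as a hit.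

Next we go to the saddle points and look at the two new bonds on each path; by bond order is meant the Wiberg bond order in the IAO basis, at B3LYP-D3(BJ)/def2-SVP. We set the carbon-carbon bond of each path beside its carbon-oxygen bond. C7-C8 has made 46% of its change in bond order at the transition state of the substituted carbon at acyl oxygen path, while O9-C10 has made 1% of its change in bond order. On the other fork, C7-C10 has made 25% of its change in bond order at the transition state of the substituted carbon at ketene carbon path, and O9-C8 has made 24% of its change in bond order.

Now the verdict between the two. The substituted carbon at acyl oxygen path is favoured over the substituted carbon at ketene carbon path, of the paths computed. In numbers, the barrier in electronic energy above the separated molecules at ωB97M-V/def2-TZVP//B3LYP-D3(BJ)/def2-SVP in the gas phase of the substituted carbon at ketene carbon path lies 5.1 kcal/mol above that of the substituted carbon at acyl oxygen path.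

What do the two saddle points share, and what tells them apart? Taking the forming bonds as a pair, the mean share of their change in bond order that the two forming bonds have made at the transition state of the substituted carbon at acyl oxygen path, 24%, and that at the transition state of the substituted carbon at ketene carbon path, 24%, are about the same. Next comes the balance between them: the synchronicity at the transition state of the substituted carbon at ketene carbon path, 0.97, is larger than that at the transition state of the substituted carbon at acyl oxygen path, 0.04. Bond by bond, at the transition state of the substituted carbon at acyl oxygen path, O9-C10 is less advanced than C7-C8, and C7-C10 and O9-C8 are about equally far along at the transition state of the substituted carbon at ketene carbon path. As for the place of the saddle point along the way, the transition state is early in both paths.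

We turn to the two products, and here the reaction energy in electronic energy between the separate, relaxed molecules of the two sides at ωB97M-V/def2-TZVP//B3LYP-D3(BJ)/def2-SVP in the gas phase on the substituted carbon at ketene carbon path, -55.6 kcal/mol, is higher than that on the substituted carbon at acyl oxygen path, -57.3 kcal/mol. One more look at the saddle points closes our board: the barrier in electronic energy above the separated molecules at B3LYP-D3(BJ)/def2-SVP in the gas phase on the substituted carbon at ketene carbon path, 16.9 kcal/mol, is higher than that on the substituted carbon at acyl oxygen path, 10.8 kcal/mol.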